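Look at the drawings with me. In `Fc1c(F)c(F)c([C:9]#[N+:6][S-:8])c(F)c1F` the pentafluorophenyl ring sits on C9, C9 is joined to N6, and N6 is joined to S8. Facing it you have an alkyne, `C[C:5]#[C:1]Br` or `C[C:5]#[C:1]SC`, with C1 triple-bonded to C5 and a methyl group on C5. What is changed? Only the group on C1: bromine in the bromo member, a methylthio group in the methylthio member. That group stands directly on a reacting atom. C9-C1 forms, S8-C5 forms, and the ring of `Cc1snc(-c2c(F)c(F)c(F)c(F)c2F)c1Br` or `CSc1c(-c2c(F)c(F)c(F)c(F)c2F)nsc1C` closes.

What might you guess from this alone? The forecaster reasoned that C9 would be the electrophilic end and should seek the more nucleophilic alkyne carbon. The forecaster reasoned that the lone pair of the methylthio sulfur would push density onto C5 and leave C1 a poor match for C9. It reasoned that bromine would polarise the alkyne much less and bring only a small penalty. It judged that the methylthio group would also be a worse neighbour than bromine for the ring on C9. The forecaster expected the bromo member to have the lower barrier, and it guessed the size of the gap.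

Unless something else is named, an energy here is an electronic energy at ωB97M-V/def2-TZVP on geometries from B3LYP-D3(BJ)/def2-SVP in the gas phase, and a barrier is counted from the separated molecules. On the order of the two members, the blind forecast that the bromo member would have the lower barrier does not hold: the barrier in electronic energy above the separated molecules at ωB97M-V/def2-TZVP//B3LYP-D3(BJ)/def2-SVP in the gas phase for the bromo member, 10.7 kcal/mol, is higher than that for the methylthio member, 9.1 kcal/mol. As for the size of the gap, the blind forecast of 2.5 kcal/mol for the gap by which the bromo member would lie below the other, both barriers taken in electronic energy above the separated molecules at ωB97M-V/def2-TZVP//B3LYP-D3(BJ)/def2-SVP in the gas phase, came out 4.1 kcal/mol too large.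

What does the swap on C1 do to the barrier? The barrier in electronic energy above the separated molecules at ωB97M-V/def2-TZVP//B3LYP-D3(BJ)/def2-SVP in the gas phase of the methylthio member lies 1.6 kcal/mol below that of the bromo member.

Now go to each transition state and begin with the two new bonds. The bromo member shows 2.36 Å for C9-C1 and 2.75 Å for S8-C5 at the transition state of the bromo member, and the methylthio member shows 2.34 Å for C9-C1 and 2.71 Å for S8-C5 at the transition state of the methylthio member. How far has each bond come? The bond orders are of Wiberg's kind, in the IAO basis, at B3LYP-D3(BJ)/def2-SVP. The two members are about the same in the C9-C1 distance, the share of its change in bond order that C9-C1 has made and the share of its change in bond order that S8-C5 has made, all at the transition state.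

The new bond at the methyl-bearing carbon is S8-C5. S8-C5 at the transition state of the methylthio member, 2.71 Å, is shorter than that bond at the transition state of the bromo member, 2.75 Å.

Inside each member, how evenly do the two bonds move? In the bromo member, S8-C5 and C9-C1 are about equally far along at the transition state of the bromo member. In the methylthio member, S8-C5 and C9-C1 are about equally far along at the transition state of the methylthio member. And where on the path do these points stand? The transition state is early in both members.

Where does the step end? The reaction energy in electronic energy between the separate, relaxed molecules of the two sides at ωB97M-V/def2-TZVP//B3LYP-D3(BJ)/def2-SVP in the gas phase for the bromo member, -93.4 kcal/mol, is lower than that for the methylthio member, -88.9 kcal/mol.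

One more pair of barriers closes the case. The barrier in electronic energy above the separated molecules at B3LYP-D3(BJ)/def2-SVP in the gas phase for the bromo member, 7.6 kcal/mol, is higher than that for the methylthio member, 5.9 kcal/mol.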